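`[Ni:3]([CH2:2][CH2:1]c1cn([C@H]2[C@@](C)([C@](O)([C@@](O2)(C)CO)C)O)c2ncnc(N)c12)([Cl:4])<-[P:5](c1ccccc1)(C)C`

Start with the groups next to the metal, and keep your eye on Ni3 as you read this step: `[Ni:3]([CH2:2][CH2:1]c1cn([C@H]2[C@@](C)([C@](O)([C@@](O2)(C)CO)C)O)c2ncnc(N)c12)([Cl:4])<-[P:5](c1ccccc1)(C)C>>[NiH:3]<-1(<-[CH2:2]=[CH:1]1c1cn([C@@H]2O[C@]([C@@](O)([C@]2(O)C)C)(C)CO)c2c1c(N)ncn2)(<-[P:5](C)(C)c1ccccc1)[Cl:4]`. In the starting complex Ni3 bears dimethylphenylphosphine and chloride. Ni3 also carries C2, a methylene carbon, and C2 is bonded to C1. Now follow the chain outward. C1 carries H1, a second hydrogen and a bicyclic base: a pyrrole ring fused to a pyrimidine ring, with an amino group on the pyrimidine ring. The pyrrole nitrogen of that base carries a five-membered ring with an oxygen in it, and this ring bears methyl groups, hydroxyl groups and a hydroxymethyl group.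

What kind of step do you have in front of you? What happens here is the loss of a beta hydrogen from a nickel alkyl to the metal. Which atoms take part? As drawn, Ni3-H1 forms, and C1-H1 breaks; C1 joins Ni3 as part of the bound alkene. The base and the oxygen ring keep all their bonds from start to end. The energies and geometries were produced by a neural network potential, OrbMol v2.

Now turn to what the drawing leaves open. What else holds H1 at the start? At the start H1 and C1 are held by Ni3 in an agostic contact, which the drawing leaves out. Which groups stand opposite each other on the metal? At the start C2 stands across Ni3 from P5, at the end the former H1 from Cl4; rearranged forms were left out.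

Next comes the shape, point by point. How does that contact read at the start? At the outset Ni3-C1 stands at 2.07 Å, and C1-H1 is 1.25 Å at the outset. How does the new bond to hydrogen develop? Ni3-H1 is 1.60 Å at the outset, 1.45 Å at the top and 1.44 Å at the finish. And what about C1-H1 at the top? The saddle-point length of C1-H1 is left out, as the method fixes it less well. What happens along the carbon chain that becomes the alkene? At the outset Ni3-C2 is 1.90 Å, at the top 2.00 Å, and at the outset C2-C1 is 1.47 Å, at the top 1.40 Å, at the finish 1.36 Å. Now look at the ligands on the metal. Ni3-P5 passes from 2.24 Å at the outset to 2.18 Å at the top and to 2.12 Å at the finish. Ni3-Cl4 reads 2.24 Å at the top, against 2.19 Å at the outset and 2.26 Å at the finish, and the angle C2-Ni3-Cl4 is 99° at the outset, 97° at the top and 94° at the finish.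

On to the energies. OrbMol v2 approximates ωB97M-V/def2-TZVPD; a small network taught at that level on like steps corrected its electronic energies. Which spin state do you assign? The complex was taken as a singlet throughout. Gas-phase electronic energy is meant, counted from the starting form, save where noted. This step carries a 2.5 kcal/mol barrier in electronic energy and an activation barrier of 1.6 kcal/mol in free energy (298 K, one atmosphere, low modes after Grimme). The barrier rests on a single starting conformer. And how do the two minima stand against each other? The second minimum sits 2.0 kcal/mol below the first in electronic energy, and in free energy at 298 K the end lies at -2.6 kcal/mol against the start. The correction enters the electronic energy only, and the thermal terms are the potential's own. How firmly can you hold these figures? One barrier of the step, forward or back, is near the method's error. What about the moving hydrogen? Zero-point energy is not part of the electronic energies, and a hydrogen moves in this step. And what lies beyond this step? The earlier and later steps of the cycle were left out.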